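The forecaster thought first of two ketenes joining up in `C[C:7](C)=[C:8]=O.COC(C)=[C:1]=[O:5]>>CO/C(C)=[C:1]1\[C:7](C)(C)[C:8](=O)[O:5]1`.

As drawn, from left to right, this step is a [2+2] cycloaddition of two ketenes to a 4-alkylidene beta-lactone (the diketene type).

Partner A is `C[C:7](C)=[C:8]=O`, which bears C7 and C8, and partner B is `COC(C)=[C:1]=[O:5]`, which bears C1 and O5. The drawing settles what must change. C7-C1 and C8-O5 are the two bonds that form, while C7-C8 and C1-O5 each drop to a single bond. The drawn product holds a four-membered ring. C7 keeps its two methyl groups there, and C1 ends up with a double bond to the carbon that bears the methoxy and methyl groups.

The forecaster reasoned that the two methyl groups would make C7 the attacking end, with C1 of partner B as its target. It argued that the methoxy group near C1 would ease that attack. The carbon-carbon bond C7-C1 was expected to form first and to be fairly advanced at the transition state. Negative charge should then collect on O5, and that oxygen should reach C8 only afterwards. The forecaster judged that C8-O5 would still be long at that point. Closing a four-membered ring should cost energy, and the forecaster expected a barrier in the middle of the range for substituted ketene pairs. The forecaster concluded that one bond nearly there and the other still open would make a central transition state.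

Start with the carbon end of the new ring. The optimised structure has C7-C1 measuring 1.68 Å at the transition state. The forecast of 2.00 Å for C7-C1 came out 0.32 Å too long. The oxygen end of the ring comes with C8-O5 measuring 2.61 Å. The forecast of 2.50 Å for C8-O5 came out 0.11 Å too short, which counts as a hit. For scale, the ring comes out with C7-C1 measuring 1.51 Å at the product end of the path and C8-O5 measuring 1.39 Å.

Lengths alone leave open how far the bonding has gone. Bond orders are Wiberg bond orders in the IAO basis and charges are IAO charges, at B3LYP-D3(BJ)/def2-SVP. The calculation assigns a C7-C1 bond order of 0.69 at the transition state and a C8-O5 bond order of 0.10. The two drawn double bonds in play have a C7-C8 bond order of 1.17 and a C1-O5 bond order of 1.47. C7-C1 has covered 71% of the way to its product bond order, and C8-O5 has covered 10% of the way to its product bond order. On average the two forming bonds stand at 40% of their change in bond order, and the structure has a synchronicity of 0.24 at the transition state. The blind forecast that the transition state would be central holds: this is a central transition state.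

Next comes the energy. Unless something else is named, an energy here is an electronic energy at PBE0-D3(BJ)/def2-TZVP on geometries from B3LYP-D3(BJ)/def2-SVP in the gas phase, and a barrier is counted from the complex of the two partners. What does it take to bend the two molecules into shape for this meeting? The electronic distortion energy of partner A at B3LYP-D3(BJ)/def2-SVP in the gas phase, 15.0 kcal/mol, is smaller than that of partner B, 32.9 kcal/mol. Set against those costs stands an electronic interaction energy of -39.1 kcal/mol between the two distorted partners at the transition state at B3LYP-D3(BJ)/def2-SVP in the gas phase. Which way across do the frontier orbitals offer the closer match? The gap from the HOMO of partner B to the LUMO of partner A at B3LYP-D3(BJ)/def2-SVP, 5.1 eV, is larger than the gap from the HOMO of partner A to the LUMO of partner B at B3LYP-D3(BJ)/def2-SVP, 4.6 eV.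

That leaves the step as a whole, and the climb. From one end of the path to the other, the calculation reaches a -41.3 kcal/mol reaction energy in electronic energy between the minima at the two ends of the path at PBE0-D3(BJ)/def2-TZVP//B3LYP-D3(BJ)/def2-SVP in the gas phase. One figure for the climb is a barrier of 8.9 kcal/mol in electronic energy above the separated molecules at B3LYP-D3(BJ)/def2-SVP in the gas phase. The figure for the meeting partners is a barrier of 12.2 kcal/mol in electronic energy above the complex of the two partners at PBE0-D3(BJ)/def2-TZVP//B3LYP-D3(BJ)/def2-SVP in the gas phase. The blind forecast of 18.0 kcal/mol for the barrier in electronic energy above the complex of the two partners at PBE0-D3(BJ)/def2-TZVP//B3LYP-D3(BJ)/def2-SVP in the gas phase came out 5.8 kcal/mol too high.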